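`O=C(C(F)(F)F)[C:9]#[N+:1][S-:8].C[C:5](c1cccs1)=[O:4]`

We have two bonds to make, C9-C5 and S8-O4, and the step on the board is this: `O=C(C(F)(F)F)[C:9]#[N+:1][S-:8].C[C:5](c1cccs1)=[O:4]>>C[C@@:5]1(c2cccs2)[C:9](C(=O)C(F)(F)F)=[N:1][S:8][O:4]1`. As drawn, no bond breaks outright. Two further bonds come into it: C9-N1 stands as a triple bond on the left and as a double bond on the right, and C5-O4 drops to a single bond.

Let us read the partners one at a time. In `O=C([C:9]#[N+:1][S-:8])C(F)(F)F` the chain runs from S8 through N1 to C9, with a formal positive charge on N1 and a formal negative charge on S8. S8 is bonded to N1 alone. C9 also carries a carbonyl group, and that carbonyl carbon bears the trifluoromethyl group. In `C[C:5](=[O:4])c1cccs1` the carbonyl carbon C5 carries a methyl group and a thiophene ring, and O4 is its oxygen. C5 is the atom that has to bond to C9, and O4 the atom that has to bond to S8.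

The drawn product `C[C@:5]1(c2cccs2)[O:4][S:8][N:1]=[C:9]1C(=O)C(F)(F)F` holds a five-membered ring and carries no formal charges. That ring runs from C5 to C9, on to N1, S8 and O4, and back to C5. In it S8 is bonded to N1 and O4, and C9 to N1, C5 and the carbonyl carbon.

The step drawn here, read from left to right, is a 1,3-dipolar cycloaddition of a nitrile sulfide to a carbonyl group. This way round is one of two ways in which these two partners could add; calculation alone does not settle which way such partners take in an experiment.

We need two conventions for the walk along the path. For the energies, unless something else is named, an energy here is an electronic energy at B3LYP-D3(BJ)/def2-SVP in the gas phase and a barrier is counted from the complex of the two partners. For the bonds, by bond order is meant the Wiberg bond order in the IAO basis.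

Our eyes go to the pairs C9 and C5, and S8 and O4. The point at 27% of the stretch of the path in which the bonds change has an electronic energy at B3LYP-D3(BJ)/def2-SVP in the gas phase of 20.2 kcal/mol above the complex of the two partners, with 2.26 Å for C9-C5 (bond order 0.17), 2.50 Å for S8-O4 (0.11).

Where does the transition state lie? The transition state comes at 49% of the stretch of the path in which the bonds change.

How high is it? The calculation finds a barrier of 25.4 kcal/mol in electronic energy above the complex of the two partners at B3LYP-D3(BJ)/def2-SVP in the gas phase. Beside it stands a barrier of 24.7 kcal/mol in electronic energy above the complex of the two partners at ωB97M-V/def2-TZVP//B3LYP-D3(BJ)/def2-SVP in the gas phase.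

Is this transition state early, central or late? Early or late is judged here by the bond orders: on average the two forming bonds have come 42% of their way at the transition state (early under 40%, late over 60%), which makes it central; the place on the way, in per cent of the stretch, is a second measure.

Beyond the saddle point our eyes return to C9-C5 and S8-O4. The point at 98% of the stretch of the path in which the bonds change has an electronic energy at B3LYP-D3(BJ)/def2-SVP in the gas phase of 3.5 kcal/mol above the complex of the two partners, with 1.58 Å for C9-C5 (bond order 0.91), 1.90 Å for S8-O4 (0.78). The path goes on beyond the point at 98% of that stretch: the energy there is still 7.7 kcal/mol above the minimum at the product end of the path. The calculation gives a reaction energy of -4.2 kcal/mol in electronic energy between the minima at the two ends of the path at B3LYP-D3(BJ)/def2-SVP in the gas phase. With the geometries unchanged, a better level, ωB97M-V/def2-TZVP, gives this step a reaction energy of -21.2 kcal/mol.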